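`C[Se@:6](=[O:8])[C:2](C)(CC#N)[CH3:3]>>C[Se:6][OH:8].C[C:2](CC#N)=[CH2:3]`

`C[Se@:6](=[O:8])[C:2](C)(Cc1c(F)c(F)c(F)c(F)c1F)[CH3:3]>>C[Se:6][OH:8].C[C:2](Cc1c(F)c(F)c(F)c(F)c1F)=[CH2:3]`

Read from left to right, both reactions drawn here are of one class: each is a selenoxide syn elimination.

A single group separates the two reactants: the cyano member carries a cyano group at the position where the pentafluorophenyl member carries a pentafluorophenyl ring. The rest of the two molecules is drawn alike. Each reactant is a selenoxide in which Se6 bears a methyl group, the oxygen O8 and the carbon C2. Besides Se6, C2 bears the methyl carbon C3, a second methyl group and a methylene carbon, and this methylene carbon holds the varied group.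

The same bonds change in both reactions. H3-O8 forms, H3-C3 breaks and C2-Se6 breaks. C3-C2 rises to a double bond. The selenium-oxygen link, drawn double in each reactant, is drawn single in each product.

The varied group stands on neither C2 nor C3. Its place is on the methylene carbon next to C2, one atom removed from the reacting atoms, and none of its own bonds forms or breaks.

Each reaction gives two products. One is the same in both: a small selenium compound in which Se6 keeps its methyl group and stays bonded to O8, which now carries the former H3. The other is an alkene with C3 as its methylene end, while C2 keeps its second methyl group and the methylene carbon with the varied group.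

Two barriers that lie 1.0 kcal/mol or less apart count as too close to call; both levels use one set of geometries, optimised at B3LYP-D3(BJ)/def2-SVP; the two barriers have the same kind of zero: the reactant at its lowest located minimum; electronic energy and the gas phase apply to every barrier here.

At B3LYP/def2-SVP, the cyano member has a barrier of 16.9 kcal/mol and the pentafluorophenyl member one of 15.8 kcal/mol; the pentafluorophenyl member's is the lower by 1.1 kcal/mol.

The cyano member comes to a barrier of 17.2 kcal/mol at B3LYP-D3(BJ)/def2-SVP, the pentafluorophenyl member to one of 18.4 kcal/mol, a gap of 1.2 kcal/mol with the cyano member as the lower.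

The barriers move by +0.3 kcal/mol for the cyano member and by +2.6 kcal/mol for the pentafluorophenyl member between B3LYP/def2-SVP and B3LYP-D3(BJ)/def2-SVP; the gap between the two, counted as the pentafluorophenyl member's barrier less the cyano member's, changes from -1.1 kcal/mol to +1.2 kcal/mol, by 2.3 kcal/mol.

Taking the counted pairs of the class together, 76 pairs of 74 reactions, the same change of level moves a barrier by 1.0 kcal/mol in the median and a pair's gap by 0.6 kcal/mol, sizes without sign; eight of ten gaps move by 1.3 kcal/mol or less; of the 47 pairs whose gap is called at B3LYP/def2-SVP, the order at B3LYP-D3(BJ)/def2-SVP is the same in 39, the reverse in 2 and too close to call in 6; this pair is among those counted.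

As for a further pair of this class, the gap at B3LYP-D3(BJ)/def2-SVP is estimated as the gap at B3LYP/def2-SVP, plus or minus 1.3 kcal/mol in eight cases of ten; a barrier by itself moves by 1.0 kcal/mol in the median, more than a gap (0.6 kcal/mol) but less than twice as far; how true either level is lies outside these numbers.

Worked on this pair: a move of 2.3 kcal/mol, beyond the allowance of 1.3 kcal/mol; the pair's order turns: the pentafluorophenyl member has the lower barrier at B3LYP/def2-SVP, the cyano member at B3LYP-D3(BJ)/def2-SVP.

How often such an estimate holds was counted on some computed cases of the class; for further cases it may hold less often.

The barriers are better taken from ωB97M-V/def2-TZVP, which on the same geometries gives 24.9 kcal/mol for the cyano member and 25.6 kcal/mol for the pentafluorophenyl member.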